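The ring of atoms in which the bonds change is best read from the drawing, `C[CH:9]=[N+:2]=[N-:8].COC(OC)[C:5](C)=[CH2:3]>>COC(OC)[C@@:5]1(C)[C@@H:9](C)[N:2]=[N:8][CH2:3]1`: it has five members, C9, N2, N8, C3 and C5. Three of them come from the diazo compound, where C9 bears a methyl group and one hydrogen and N8 is the terminal nitrogen. The other two come from the alkene, where C5 carries a methyl group and a dimethoxymethyl group and C3 is a methylene end. Two bonds form, C9-C5 and N8-C3. C9-N2 drops to a single bond, and C5-C3 drops to a single bond. The step drawn here, read from left to right, is a 1,3-dipolar cycloaddition of a diazo compound to an alkene.

How high is the barrier to this ring closure? Is it one number, and what becomes of it as each term joins the bare electronic energy?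

A convention is needed at this point: unless something else is named, barriers are counted from the separated molecules and given in electronic energy, in the gas phase, at ωB97M-V/def2-TZVP//B3LYP-D3(BJ)/def2-SVP. The saddle point of this step carries a barrier of 15.1 kcal/mol at ωB97M-V/def2-TZVP//B3LYP-D3(BJ)/def2-SVP in the gas phase, in electronic energy, above the separated molecules. Zero-point energy is the first term to enter, and with it the step has a barrier of 16.9 kcal/mol at ωB97M-V/def2-TZVP//B3LYP-D3(BJ)/def2-SVP in the gas phase, in electronic energy with zero-point energy, above the separated molecules. Seen from the geometry level, the barrier, counted from the separated molecules, rises by 1.8 kcal/mol when electronic energy with zero-point energy takes the place of electronic energy at B3LYP-D3(BJ)/def2-SVP in the gas phase. Enthalpy is the next kind of energy, and the calculation assigns the step a barrier of 15.9 kcal/mol at ωB97M-V/def2-TZVP//B3LYP-D3(BJ)/def2-SVP in the gas phase, in enthalpy, above the separated molecules. On the same comparison, the barrier, counted from the separated molecules, moves by 0.8 kcal/mol when enthalpy takes the place of electronic energy at B3LYP-D3(BJ)/def2-SVP in the gas phase: the two values count as about the same.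

The quantity that enters the rate constant of transition-state theory is the difference between the saddle point and the reactants in their standard state, with all thermal terms included.

With all vibrations harmonic, the step comes out with a barrier of 30.7 kcal/mol at ωB97M-V/def2-TZVP//B3LYP-D3(BJ)/def2-SVP in the gas phase, in free energy (harmonic, 1 atm), above the separated molecules. At the geometry level, the barrier, counted from the separated molecules, rises by 15.6 kcal/mol when free energy (harmonic, 1 atm) takes the place of electronic energy at B3LYP-D3(BJ)/def2-SVP in the gas phase. The treatment of the low modes is the next choice, and it leads to a barrier of 30.7 kcal/mol at ωB97M-V/def2-TZVP//B3LYP-D3(BJ)/def2-SVP in the gas phase, in free energy (low modes after Grimme, 1 atm), above the separated molecules. The standard state is the last choice, and the computed value for the saddle point is then a barrier of 28.8 kcal/mol at ωB97M-V/def2-TZVP//B3LYP-D3(BJ)/def2-SVP in the gas phase, in free energy (low modes after Grimme, 1 M), above the separated molecules. The harmonic counterpart is a barrier of 28.8 kcal/mol at ωB97M-V/def2-TZVP//B3LYP-D3(BJ)/def2-SVP in the gas phase, in free energy (harmonic, 1 M), above the separated molecules.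

Where does the step lead, once the five-membered ring is closed?

The step has a reaction energy of -34.1 kcal/mol at ωB97M-V/def2-TZVP//B3LYP-D3(BJ)/def2-SVP in the gas phase, in electronic energy, between the minima at the two ends of the path. The same step shows a reaction energy of -27.0 kcal/mol at B3LYP-D3(BJ)/def2-SVP in the gas phase, in electronic energy, between the minima at the two ends of the path.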